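What could the forecaster see? The two structures, the bonds that change, the level and the medium. It saw no computed number. I start where it started, with the drawing: `Fc1ccc(/[CH:1]=[CH:9]\[O:7][CH2:5][C:8]#[CH:2])cc1>>Fc1ccc([C@H:1]([CH:2]=[C:8]=[CH2:5])[CH:9]=[O:7])cc1`.

As drawn, from left to right, this step is a propargyl Claisen-type [3,3]-sigmatropic rearrangement to an allene.

I read the chain off the labels. C1 carries the fluorophenyl ring and is double-bonded to C9. C9 is bonded to O7, O7 to C5, and C5 to C8. C8 has a triple bond to C2, the terminal alkyne carbon. On the product side C1 is bonded to C2, and C9 and O7 make an aldehyde. So C1-C2 forms and O7-C5 breaks. C9-O7 rises to a double bond, and C1-C9 drops to a single bond. C5-C8 rises to a double bond as well. C8-C2 goes from triple to double, which gives the allene. I commit to that reading. At the transition state the reacting atoms form a ring of six atoms.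

Now the forecaster's route to a barrier. The forecaster reasoned that the barrier would be that of a single pericyclic event. The forecaster expected the aryl group on C1 to lower it a little. It thought the stiffer alkyne would raise it slightly. The forecaster guessed a figure from those two small pulls.

Next, the lengths. The forecaster reasoned that the polarized carbon-oxygen bond would loosen readily. It expected C1 and C2 to approach across a longer distance. So it guessed a long C1-C2 and a stretched O7-C5.

Last, the look of the transition state. The forecaster reasoned that forming the carbonyl would make the step exothermic. It reasoned that this would place the transition state toward the middle of the path. It concluded that the transition state would be central.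

I turn to the calculation, energy first. The level is B3LYP-D3(BJ)/def2-SVP in the gas phase and the energies are given in electronic energy, unless something else is named; a barrier is counted from the reactant at its lowest located minimum. For this step the calculation gives a barrier in electronic energy above the reactant at its lowest located minimum at B3LYP-D3(BJ)/def2-SVP in the gas phase that comes to 27.6 kcal/mol. The blind forecast of 29.0 kcal/mol for the barrier in electronic energy above the reactant at its lowest located minimum at B3LYP-D3(BJ)/def2-SVP in the gas phase came out 1.4 kcal/mol too high, which counts as a hit. Across the whole step I get a reaction energy in electronic energy between the separate, relaxed molecules of the two sides at B3LYP-D3(BJ)/def2-SVP in the gas phase that comes to -19.4 kcal/mol. The path has a single stage.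

Then the saddle point. It has a single imaginary frequency of 407i cm-1. C1-C2 makes up 47% of the stretching of the two forming and breaking bonds in the imaginary mode. O7-C5 makes up 53% of the stretching of the two forming and breaking bonds in the imaginary mode.

I take the breaking bond now. The path starts with an O7-C5 distance of 1.42 Å at the reactant end of the path. The saddle point has an O7-C5 distance of 1.92 Å at the transition state. The forecast of 1.92 Å for O7-C5 came out exactly right, which counts as a hit.

On to the forming bond. The path ends with a C1-C2 distance of 1.52 Å at the product end of the path. The saddle point carries a C1-C2 distance of 2.37 Å at the transition state. The forecast of 2.25 Å for C1-C2 came out 0.12 Å too short, which counts as a hit.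

Which bonds have moved at the saddle point? Bond orders are Wiberg bond orders in the IAO basis and charges are IAO charges. The two bonds I started from stand at a bond order of 0.25 for C1-C2 at the transition state and a bond order of 0.43 for O7-C5. The carbonyl side shows a bond order of 1.40 for C9-O7 and a bond order of 1.45 for C1-C9. The alkyne side shows a bond order of 1.39 for C5-C8 and a bond order of 2.48 for C8-C2.

I check the atoms of the breaking bond. O7 has a charge of -0.32 e on O7 at the reactant end of the path and a charge of -0.41 e on O7 at the transition state. C5 has a charge of -0.05 e on C5 at the reactant end of the path and a charge of -0.14 e on C5 at the transition state.

Now the two main bonds against each other. C1-C2 stands at 25% of its change in bond order. O7-C5 stands at 54% of its change in bond order. The pair shows a synchronicity of 0.64 at the transition state. Along the path C1-C2 lags behind O7-C5. On average the two forming and breaking bonds stand at 40% of their change in bond order at the transition state. The blind forecast that the transition state would be central does not hold: this is an early transition state.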